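`CC(C)C[C:6]1=[C:2](F)[C:1](=[O:4])[C:8](=[O:3])[O:10]1>>CC(C)C[C:6]([C:2](F)=[C:1]=[O:4])=[O:10].[C-:8]#[O+:3]`

`Fc1ccc([C:6]2=[C:2](F)[C:1](=[O:4])[C:8](=[O:3])[O:10]2)cc1>>[O+:3]#[C-:8].Fc1ccc([C:6](=[O:10])[C:2](F)=[C:1]=[O:4])cc1`

The two reactions drawn here belong to one class: read from left to right, each is a loss of carbon monoxide from a furan-2,3-dione to an alpha-oxoketene.

The single change is the group on C6: the isobutyl member carries an isobutyl group there, the 4-fluorophenyl member a 4-fluorophenyl group. In the isobutyl member a methylene carbon joins C6, and that methylene is bonded to a carbon with two methyl groups. In the 4-fluorophenyl member a benzene ring joins C6 through one ring carbon, and the ring carbon opposite that one bears a fluorine. All other atoms are shared by the two members.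

Each reactant has a five-membered ring of four carbons and one oxygen. Going round it: C6 is double-bonded to C2, C2 bears a fluorine, C1 is a carbonyl carbon with O4, C8 is a carbonyl carbon with O3, and O10 closes the ring back to C6.

In both reactions two bonds break, O10-C8 and C8-C1. O10-C6 rises to a double bond, C1-C2 rises to a double bond, C8-O3 rises to a triple bond, and C2-C6 drops to a single bond. The varied group stands on C6, which is neither end of a breaking bond; C6 is next to O10, one end of O10-C8.

The products are carbon monoxide, made of C8 and O3, and an open-chain alpha-oxoketene, in which C6 is a ketone carbon still holding the varied group and C2 bears the fluorine.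

At 1.0 kcal/mol or less a gap counts as too close to call; the zero of both barriers is the reactant at its lowest located minimum; the barriers are given in electronic energy, in the gas phase; one set of geometries, from B3LYP-D3(BJ)/def2-SVP, serves both levels.

At M06-2X/def2-TZVP one finds a barrier of 32.6 kcal/mol for the isobutyl member and of 35.0 kcal/mol for the 4-fluorophenyl member; the isobutyl member's is the lower by 2.4 kcal/mol.

For the isobutyl member the barrier at ωB97M-V/def2-TZVP is 31.4 kcal/mol, for the 4-fluorophenyl member it is 33.2 kcal/mol; between the two lies a gap of 1.8 kcal/mol, the isobutyl member being the lower.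

Going from M06-2X/def2-TZVP to ωB97M-V/def2-TZVP, the barrier of the isobutyl member moves by -1.2 kcal/mol, that of the 4-fluorophenyl member by -1.8 kcal/mol; the 4-fluorophenyl member's barrier less the isobutyl member's makes a gap of +2.4 kcal/mol before the change and of +1.8 kcal/mol after, a move of 0.6 kcal/mol.

Over 391 counted pairs, made of 284 reactions of this class, barriers move by 1.2 kcal/mol in the median, gaps by 0.2 kcal/mol, each taken without its sign; in eight of ten pairs the gap moves by 0.6 kcal/mol at most; 226 of the pairs have a gap that is called at M06-2X/def2-TZVP: at ωB97M-V/def2-TZVP the order is kept in 213 of these, turned round in none and too close to call in 13; the class's count takes in this pair too.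

Where a further pair of the class comes in, take the gap at M06-2X/def2-TZVP as the estimate of the gap at ωB97M-V/def2-TZVP, usually to within 0.6 kcal/mol; against a gap's 0.2 kcal/mol, a barrier's own median move is 1.2 kcal/mol: twice as much or more; how true either level is lies outside these numbers.

This pair's own move of the gap, 0.6 kcal/mol, lies within the 0.6 kcal/mol that covers eight cases of ten; the order of the two holds, with the isobutyl member the lower at M06-2X/def2-TZVP as at ωB97M-V/def2-TZVP.

How often such an estimate holds was counted on some computed cases of the class; for further cases it may hold less often.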